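Look at what sits at the reacting atoms in `C[C@H:4]1[O:9][C@H:8]2CC[C@H:5]21>>C/[CH:4]=[CH:5]\CC[CH:8]=[O:9]`: a methyl group and a hydrogen on C4, a hydrogen and a ring methylene on each of C5 and C8, and on O9 nothing but its two ring bonds. Sorted by what happens to the bonds, this step stands with steps that start from one molecule, from two public data sets, recomputed alike, in which likewise a carbon-carbon bond breaks, a carbon-oxygen bond breaks, a carbon-carbon single bond becomes a double bond and a carbon-oxygen single bond becomes a double bond. In the steps of one class the same bonds change and the same ones share an atom; the members have at most 9 non-hydrogen atoms. What is the reactant, then? You are looking at two four-membered rings that share the C8-C5 bond: one runs C4, O9, C8, C5 and holds the oxygen, and the other is all carbon, closed by the two methylene groups between C5 and C8. Each of C4, C5 and C8 is drawn with a defined configuration. And the product? It is an open chain, an aldehyde that also carries a carbon-carbon double bond. Which bonds change on the way there? C8-C5 breaks and C4-O9 breaks, and you are left with no ring. C4-C5 rises to a double bond, and O9-C8 rises to a double bond. On the new alkene, C4 bears the methyl group and C5 the methylene chain, drawn cis to each other, with one hydrogen on each carbon; C8 is now the aldehyde carbon, with O9 as its carbonyl oxygen. The geometries come from B3LYP-D3(BJ)/def2-SVP; the barriers, electronic energies in the gas phase, count from the minimum at the reactant end of the path. At B3LYP/def2-SVP this step's barrier is 51.9 kcal/mol, at B3LYP-D3(BJ)/def2-SVP 51.2 kcal/mol: a move by -0.7 kcal/mol. The 99 steps of its class computed alike show -0.5 kcal/mol in the median for that change, eight of ten between -0.8 kcal/mol and -0.2 kcal/mol: this step lies inside that span. To estimate the barrier at B3LYP-D3(BJ)/def2-SVP of a next step computed alike, take its barrier at B3LYP/def2-SVP, add the median of the class and keep 0.3 kcal/mol as allowance; eight of ten or more of the counted steps lay inside. Taken as it is, this step's barrier at B3LYP/def2-SVP misses the one at B3LYP-D3(BJ)/def2-SVP by 0.7 kcal/mol; once the median is added the distance is 0.2 kcal/mol (the sum: 51.4 kcal/mol): within the allowance. This step is itself among the 99 steps counted.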